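What could the forecaster see? Only the two drawn structures, the list of bonds that change, and the question put to it. It saw no energy, no length and no bond order. The reactant is `[H]/[N:6]=[N+:1](/[O-:2])[CH2:9]O`, the product `[H]/[N:6]=[N:1]/[O:2][CH2:9]O`.

What do the drawings themselves say? In the reactant the hydroxymethyl carbon C9 is bonded to N1, which bears a formal positive charge, and O2 on the same nitrogen bears the formal negative charge. In the product C9 is bonded to O2, and neither formal charge remains. C9-N1 breaks and C9-O2 forms. The three reacting atoms, C9, N1 and O2, make up a ring of three at the transition state.

How high did the forecaster think the barrier would be? The forecaster pictured C9 bridging both partners at once in that small ring. It reasoned that a shift of carbon between two neighbouring atoms should be costly, since the bridging carbon would have to bind two partners with one lobe. The forecaster thought the hydroxy group on C9 would feed electron density to the migrating carbon, so that the cost should come down somewhat against a plain methyl shift.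

Where did it expect the transition state to lie? The forecaster judged the reactant to be the better stabilised side, so it expected a late transition state.

What did it expect of the two partial bonds? The forecaster expected both to be stretched to similar lengths, and it expected the breaking one to be the longer of the two.

What does the geometry of the saddle point look like? The calculation gives C9-N1 at 2.17 Å and C9-O2 at 2.15 Å at the transition state.

How much bonding is there in these contacts? A word on terms: by bond order is meant the Wiberg bond order in the IAO basis, by charge the IAO charge, at B3LYP-D3(BJ)/def2-SVP on the data set's geometries. The calculation gives a bond order of 0.24 for C9-N1 at the transition state and a bond order of 0.24 for C9-O2. On how far each has come: C9-N1 has made 72% of its change in bond order, and C9-O2 has made 19% of its change in bond order. At the transition state, C9-N1 is further along than C9-O2. For the pair as a whole, the two forming and breaking bonds have made 46% of their change in bond order on average at the transition state.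

What of the two bonds among the heteroatoms? The calculation gives a bond order of 1.28 for O2-N1 and a bond order of 1.73 for N1-N6.

How is the charge spread over the ring? The calculation puts 0.14 e on C9, 0.08 e on N1 and -0.50 e on O2.

Now the energies, and a convention for them: unless something else is named, an energy here is an electronic energy at B3LYP-D3/TZVP in the gas phase, and a barrier is counted from the reactant as the data set optimised it on its own. The RGD1 data set gives the energies, at B3LYP-D3/TZVP; ours, on the set's geometries, are the bond orders and charges, at B3LYP-D3(BJ)/def2-SVP; the set assigned the saddle point to this reaction with a trained classifier, and it reports no path followed from it at a DFT level. The data set lists this step in the opposite direction: the side told here as the reactant is the one that it lists as the product, and the barrier told here is counted from the data set's own energies of the saddle point and of that side.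

How high is the climb? The calculation gives a 53.3 kcal/mol barrier in electronic energy at B3LYP-D3/TZVP in the gas phase (above the reactant as the data set optimised it on its own).

How do the two sides compare? The calculation gives a -6.3 kcal/mol reaction energy in electronic energy at B3LYP-D3/TZVP in the gas phase (between the molecules of the two sides, each as the data set optimised it on its own). The forecaster's guess that the reactant would be the better stabilised side does not hold at this level.

And the way back? The calculation gives a reverse barrier in electronic energy at B3LYP-D3/TZVP in the gas phase (above the product as the data set optimised it on its own) that comes to 59.7 kcal/mol.

What became of the forecast, item by item? On the barrier: the blind forecast of 45.0 kcal/mol for the barrier in electronic energy at B3LYP-D3/TZVP in the gas phase (above the reactant as the data set optimised it on its own) came out 8.3 kcal/mol too low.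

On the place of the saddle point: the blind forecast that the transition state would be late does not hold: the saddle point is central.

On the breaking bond: the blind forecast of 2.02 Å for C9-N1 at the transition state came out 0.15 Å too short, which counts as a hit.

On the forming bond: the forecast of 1.93 Å for C9-O2 came out 0.22 Å too short.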